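Look at what the forecaster could see, and what it could not. It had the structures, the bonds that change and the question asked; it had no number from the calculation. You get the same view now, so here is the reaction as drawn: `c1cc(cc2c1nccc2SC1(CCC1)[C:7](=O)[O-:9])CCC#N.c1(F)ccc([CH2:2][Br:6])cc1>>c1(ccc(F)cc1)[CH2:2][O:9][C:7](C1(CCC1)Sc1c2cc(CCC#N)ccc2ncc1)=O.[Br-:6]`. What can you read off the drawing? O9 of the substrate's carboxylate group forms a new bond to C2 of the fluorobenzyl bromide, and the C2-Br6 bond breaks. The products are an ester and a bromide ion. As drawn, the step is a substitution of halide by a carboxylate.

How high should the barrier be? The forecaster reasoned that a bare carboxylate would be a strong nucleophile and bromide a very good leaving group. It expected the step to be clearly downhill. The benzylic carbon should help too, since overlap with the pi system of the ring should stabilise the transition state. Against this, the forecaster judged that charge spread over two oxygens should count against the attack. Contacts between the partners at the benzylic hydrogens would also have to be partly given up. From these points the forecaster concluded on a single figure for the free energy barrier.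

And the two changing bonds? The forecaster reasoned that a downhill step should give an early to central transition state. It expected a stretched C2-Br6 bond and an O9-C2 bond that should be long beside the one in the ester. The forecaster thought the benzylic carbon should keep both distances generous.

Now to the calculation. Both geometries and energies are those of OrbMol v2, which is a neural network potential. Throughout, gas-phase free energy (low modes treated after Grimme, 1 atm and 298 K) is meant, measured from the two partners' complex, save where noted. So how high is the step? The calculation finds a barrier of 17.0 kcal/mol. The blind guess of 12.0 kcal/mol for the barrier lay 5.0 kcal/mol too low. The path began from one starting conformer.

What does the saddle point look like? Its geometry has O9-C2-Br6 at 167° in the transition structure. Before you read any bonds or charges, note the convention: the charges and the Wiberg bond orders come from GFN2-xTB. What about the two partners? The substrate has given up charge at the saddle point, and the fluorobenzyl bromide has taken up charge at the transition state.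

Now the bonds themselves. Here you find C2-Br6 with a bond order of 0.50 in the transition structure and O9-C2 with a bond order of 0.28. Beside them stands C7-O9 with a bond order of 1.41.

Take the breaking bond. The optimised structures have C2-Br6 measuring 1.98 Å at the reactant end and a C2-Br6 distance of 2.48 Å at the saddle point. The guess of 2.35 Å for C2-Br6 was 0.13 Å too short.

What about the forming bond? Here you have O9-C2 measuring 1.45 Å at the path's end and an O9-C2 distance of 2.05 Å at the saddle point. The forecast of 2.08 Å for O9-C2 came out 0.03 Å too long. The potential was fitted to ωB97M-V in def2-TZVPD.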